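The carbons of the bonds to be made and broken carry their atom labels in the reaction `COC[CH2:9][C:5]Cl>>COC/[CH:9]=[CH:5]\Cl`. The step drawn here, read from left to right, is a 1,2-shift of hydrogen in a singlet carbene.

The reactant is a neutral open chain with an ether oxygen towards one end and a carbene carbon at the other. Read from the ether end, a methyl group sits on the oxygen, the oxygen sits on a methylene carbon, and that methylene carbon sits on C9. C9 is a methylene carbon as well: it bears H9, one further hydrogen, the methylene carbon of the ether side and C5. C5 is the carbene carbon. It is bonded to two atoms, C9 and one chlorine, and it carries no hydrogen in the reactant. One methylene carbon separates the oxygen from C9, and the drawn formal charges are zero on every atom.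

Among the bonds that change, one forms, one breaks and one changes its order. H9-C5 forms. H9-C9 breaks. C9-C5 rises to a double bond. H9 is the atom that changes its bonding partner: it is bonded to C9 on the left of the arrow and to C5 on the right, and those two carbons are directly bonded to each other on both sides. The chlorine stays on C5, and the methoxy oxygen and its methyl group stand outside the list of changing bonds. Reactant and product are isomers.

The product `COC/[CH:9]=[CH:5]\Cl` is a chloroalkene with the new double bond between C9 and C5. C5 now bears the former H9 and the chlorine, C9 bears its one remaining hydrogen and the ether side, and the double bond is drawn with the chlorine and the ether side on the same side of it.

Counted from the reactant at its lowest located minimum; in this class one molecule passes through the saddle point; all at B3LYP-D3(BJ)/def2-SVP, geometries and harmonic frequencies too, as an ideal gas at 298.15 K and 1 atm. A Gibbs free energy of activation adds to the electronic barrier the changes in zero-point energy, thermal enthalpy and, times minus the temperature, entropy. A correction of -1.6 kcal/mol leads from 9.4 kcal/mol in electronic energy to 7.8 kcal/mol in free energy. 117 reactions of the class are counted: their median correction is -1.6 kcal/mol, and four of five run from -2.6 kcal/mol to -0.8 kcal/mol; here it lies inside that range. Taking 1.6 kcal/mol off the electronic barrier of each of these reactions gave the one in free energy to within 1.0 kcal/mol in at least four cases in five: the margin to keep. For this reaction the median correction gives 7.8 kcal/mol, the computed barrier 7.8 kcal/mol: a gap of 0.0 kcal/mol, inside the margin.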